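I begin with the drawing. The methyl member is drawn as `C/[CH:4]=[CH:1]/C.Clc1ccc([C:2](=[O:9])[O:6][OH:8])cc1>>C[C@@H:4]1[C@@H:1](C)[O:8]1.Clc1ccc([C:2]([OH:9])=[O:6])cc1`. The chloro member is drawn as `C/[CH:4]=[CH:1]/Cl.Clc1ccc([C:2](=[O:9])[O:6][OH:8])cc1>>C[C@H:4]1[C@H:1](Cl)[O:8]1.Clc1ccc([C:2]([OH:9])=[O:6])cc1`. The peracid is the same in both, and C4 carries a methyl group in both. The one change is the group on C1: methyl in one member, chlorine in the other. That group sits directly on an atom that takes up a new bond. I write down what must happen. C4-O8 forms. C1-O8 forms. H8-O9 forms. O8-H8 breaks. O8-O6 breaks.

Next I set down what a forecaster expected from the structures alone. The forecaster reasoned that the double bond would donate electrons to O8. The forecaster reasoned that a methyl group on C1 would push electron density into the double bond. The forecaster argued that chlorine would pull density away from C1 and from the double bond. The forecaster concluded that the methyl member would have the lower barrier. It guessed a definite size for the gap as well.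

Unless something else is named, barriers are counted from the separated molecules and given in electronic energy, in the gas phase, at ωB97M-V/def2-TZVP//B3LYP-D3(BJ)/def2-SVP. The blind forecast that the methyl member would have the lower barrier holds: the barrier in electronic energy above the separated molecules at ωB97M-V/def2-TZVP//B3LYP-D3(BJ)/def2-SVP in the gas phase for the methyl member, 19.5 kcal/mol, is lower than that for the chloro member, 24.5 kcal/mol. As for the size of the difference, the blind forecast of 4.0 kcal/mol for the gap by which the methyl member would lie below the other, both barriers taken in electronic energy above the separated molecules at ωB97M-V/def2-TZVP//B3LYP-D3(BJ)/def2-SVP in the gas phase, came out 1.0 kcal/mol too small, which counts as a hit.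

I want the difference itself. The barrier in electronic energy above the separated molecules at ωB97M-V/def2-TZVP//B3LYP-D3(BJ)/def2-SVP in the gas phase of the chloro member lies 5.0 kcal/mol above that of the methyl member. I keep a second pair of barriers beside these. The barrier in electronic energy above the separated molecules at B3LYP-D3(BJ)/def2-SVP in the gas phase for the chloro member, 12.9 kcal/mol, is higher than that for the methyl member, 9.1 kcal/mol.

Now I open each transition state. By bond order is meant the Wiberg bond order in the IAO basis, by charge the IAO charge, at B3LYP-D3(BJ)/def2-SVP. The group that changed stands on C1. I ask about C1-O8. C1-O8 at the transition state of the methyl member, 2.13 Å, is shorter than that bond at the transition state of the chloro member, 2.18 Å. Its partner on the other alkene carbon is C4-O8. C4-O8 at the transition state of the methyl member, 2.09 Å, is longer than that bond at the transition state of the chloro member, 1.96 Å. I stay with these two inside each member. At the transition state of the methyl member, C4-O8 and C1-O8 are about equally far along. C1-O8 at the transition state of the chloro member, 2.18 Å, is longer than C4-O8, 1.96 Å.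

Now O8-O6, the peroxide bond that breaks. O8-O6 at the transition state of the chloro member, 1.85 Å, is longer than that bond at the transition state of the methyl member, 1.81 Å. O8-O6 is further along than C1-O8 at the transition state of the chloro member. At the transition state of the methyl member, O8-O6 is further along than O8-H8.

The proton transfer and the remaining atoms I take in one look. The two members are about the same in the H8-O9 distance, the O8-H8 distance, the charge on C4, the charge on O8, the charge on H8, the charge on O6 and the charge on O9, all at the transition state. C1 itself I check apart. The charge on C1 at the transition state of the chloro member, -0.09 e, is more negative than that at the transition state of the methyl member, -0.04 e.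

Where on the path do these saddle points sit? The transition state is early in both members. And where does the step end? The reaction energy in electronic energy between the separate, relaxed molecules of the two sides at ωB97M-V/def2-TZVP//B3LYP-D3(BJ)/def2-SVP in the gas phase for the methyl member, -53.2 kcal/mol, and that for the chloro member, -52.6 kcal/mol, are about the same.

Does the C4-O8 distance at the transition state go along with the barrier here?

In this pair the lower barrier in electronic energy above the separated molecules at ωB97M-V/def2-TZVP//B3LYP-D3(BJ)/def2-SVP in the gas phase goes with the longer C4-O8 distance at the transition state.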